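`C[C:9](N)([CH:6]=O)[CH3:2]`

Which bonds have to be made and broken among C6, H2, C2 and C9 in `C[C:9](N)([CH:6]=O)[CH3:2]>>C[C:9](N)=[CH2:2].O=[CH2:6]`? A carbon-hydrogen bond forms, a carbon-carbon bond breaks, a carbon-hydrogen bond breaks and a carbon-carbon single bond becomes a double bond: this step and the other members of its class, steps that start from one molecule, taken from two public data sets and computed anew, share this pattern of bonds. The sorting looks at the changing bonds and at which of them share an atom, at nothing beyond in the molecule; the members hold up to 10 non-hydrogen atoms.

What are you starting from? The reactant `C[C:9]([CH3:2])(N)[CH:6]=O` is an aldehyde, and its carbonyl carbon, C6, bears one hydrogen and a double bond to oxygen. C6 is attached to C9, a carbon with no hydrogen of its own. Besides C6, the neighbours of C9 are an amino group and two methyl groups, and one of those methyl groups is C2. H2 is one of the three hydrogens on C2.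

Now take the changes one at a time. C2-H2 breaks and C9-C6 breaks, and each of these bonds supplies one partner for the new bond: H2 comes from the first, and C6 from the second. C6-H2 forms between them. What about the two carbons that lose those partners? C2 and C9 are already joined to each other, and C9-C2 rises to a double bond.

Which atoms make up the ring at the saddle point? C9, C6, H2 and C2 form a ring of four atoms there.

What comes out? One molecule gives two. In `[CH2:2]=[C:9](C)N`, C9 bears the amino group, the other methyl group and a new double bond to C2, which now has two hydrogens. In `[CH2:6]=O`, which is formaldehyde, C6 now bears the former H2 as its second hydrogen.

Measured from the minimum at the reactant end of the path, the two barriers share one level, B3LYP-D3(BJ)/def2-SVP, which also gave geometries and harmonic frequencies; the gas counts as ideal, 1 atm, 298.15 K; in this class one molecule passes through the saddle point. Zero-point energy, thermal enthalpy and entropy all change on the way up; the first two changes, and minus the temperature times the third, make the electronic barrier a free energy of activation. A correction of -2.0 kcal/mol leads from this step's barrier of 75.8 kcal/mol in electronic energy to 73.8 kcal/mol in free energy. Counted over 270 of the class's steps, the correction has a median of -3.1 kcal/mol; the middle four fifths reach from -6.1 kcal/mol to -2.0 kcal/mol; the step told here lies at the upper end of that range. Taking 3.1 kcal/mol off the electronic barrier of each of these steps gave the one in free energy to within 3.0 kcal/mol in at least four cases in five: the margin to keep. 75.8 kcal/mol less 3.1 kcal/mol leaves 72.7 kcal/mol; computed: 73.8 kcal/mol; the gap, 1.1 kcal/mol, lies inside the margin.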